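I start with what the forecaster had in hand. It had the structures, the bonds that change, the level and the medium. It had no number from the calculation. I write the step down: `COc1cccc([Si:3](C)(C)[CH2:4][C:2]#[N:9])c1>>COc1cccc([Si:3](C)(C)[N:9]=[C:2]=[CH2:4])c1`. The step drawn here, read from left to right, is a 1,3 shift of silicon from carbon to nitrogen in alpha-silyl nitriles. I read the left side. Si3 carries two methyl groups, a methoxy-bearing aryl ring and the methylene carbon C4. The other neighbour of C4 is C2, and C2 is triple-bonded to N9. Now the right side. Si3 sits on N9, N9 is double-bonded to C2, and C2 is double-bonded to C4. The methyl groups and the ring stay on Si3. Si3-C4 breaks. Si3-N9 forms. C4-C2 rises to a double bond. C2-N9 drops to a double bond. That is all the drawing gives me.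

Now I turn to what the forecaster made of it. The forecaster pictured Si3 bridging C4 and N9 with two weak bonds. It argued that silicon should expand its coordination for this. It reasoned that the strong affinity of silicon for nitrogen would help the shift. It thought the product should still lie above the reactant. It expected the bridge to cost distortion energy, with silicon partly hypervalent. It inferred a barrier from that cost and that climb. It expected Si3-C4 to be stretched appreciably. It expected Si3-N9 to be clearly engaged but somewhat longer than the final bond. It reasoned that an uphill step should put the transition state on the product side. It concluded that the transition state would be late.

I leave the forecast now and open the calculation. I take the height of the climb first. Unless something else is named, an energy here is an electronic energy at ωB97M-V/def2-TZVP on geometries from B3LYP-D3(BJ)/def2-SVP in the gas phase and a barrier is counted from the minimum at the reactant end of the path. For this step the calculation gives a barrier of 52.6 kcal/mol in electronic energy above the minimum at the reactant end of the path at ωB97M-V/def2-TZVP//B3LYP-D3(BJ)/def2-SVP in the gas phase. The blind forecast of 36.0 kcal/mol for the barrier in electronic energy above the minimum at the reactant end of the path at ωB97M-V/def2-TZVP//B3LYP-D3(BJ)/def2-SVP in the gas phase proved 16.6 kcal/mol too low. Next comes a reaction energy that comes to 9.4 kcal/mol in electronic energy between the minima at the two ends of the path at ωB97M-V/def2-TZVP//B3LYP-D3(BJ)/def2-SVP in the gas phase.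

Now the geometry. The transition state has a single imaginary frequency of 374i cm-1. I ask how the motion in that mode divides. Of the stretching of the two forming and breaking bonds in the imaginary mode, Si3-N9 makes up 56%. I go to the bond that breaks. It has an Si3-C4 distance of 1.93 Å at the reactant end of the path, then an Si3-C4 distance of 2.49 Å at the transition state. The forecast of 2.30 Å for Si3-C4 proved 0.19 Å too short. I go to the forming bond, and I read it from the far side. It has an Si3-N9 distance of 1.77 Å at the product end of the path. Back at the transition state it has an Si3-N9 distance of 2.29 Å at the transition state. The forecast of 2.02 Å for Si3-N9 proved 0.27 Å too short.

Distances alone leave me short of the electrons, so I need a measure for those. Charges are IAO charges and bond orders are Wiberg bond orders in the IAO basis, at B3LYP-D3(BJ)/def2-SVP. The two bonds on silicon show an Si3-C4 bond order of 0.22 at the transition state and an Si3-N9 bond order of 0.20. The chain between them carries a C4-C2 bond order of 1.33 and a C2-N9 bond order of 2.32. I check the atoms next. The calculation assigns Si3 with a charge of 1.11 e at the reactant end of the path and Si3 with a charge of 1.24 e at the transition state. For the nitrogen I find N9 with a charge of -0.27 e at the reactant end of the path and N9 with a charge of -0.39 e at the transition state. For the methylene carbon I find C4 with a charge of -0.56 e at the reactant end of the path and C4 with a charge of -0.55 e at the transition state.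

How does the path run? Along the path the bonds change in one stage. As for the sequence, along the path Si3-C4 changes before Si3-N9. How far has each bond come? Si3-C4 stands at 75% of its change in bond order at the transition state. On the forming side, Si3-N9 stands at 23% of its change in bond order. Si3-C4 is further along than Si3-N9 at the transition state. I note a synchronicity of 0.47 at the transition state. The two forming and breaking bonds have made 49% of their change in bond order on average at the transition state. That leaves the position of the saddle on the path: the blind forecast that the transition state would be late does not hold: this is a central transition state.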